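Let's start with what you can read off the drawing, and look at the groups on and beside the reacting atoms: `C[S@:1](=[O:7])[CH2:4][CH2:5]C(F)(F)F>>C[S:1][OH:7].FC(F)(F)[CH:5]=[CH2:4]`. The step drawn here, read from left to right, is a sulfoxide syn elimination.

What does S1 carry? You see a methyl group, the oxygen O7 drawn with a double bond, and the methylene carbon C4, and the drawing gives S1 a defined configuration. What comes next along the chain? C4 bears two hydrogens and is joined to C5. C5 is a second methylene carbon, and we'll call one of its two hydrogens H5. The trifluoromethyl group sits on C5, and it stays bonded there on both sides of the arrow. So you have one molecule on the left, a chain running from S1 through C4 to C5, and two molecules on the right.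

Which bonds change? Compare the labels on the two sides. H5-C5 breaks and H5-O7 forms: the hydrogen that C5 held now sits on the oxygen. C4-S1 breaks, and this parts the sulfur from the carbon chain. C5-C4 rises to a double bond.

What do you have on the right, then? One molecule is an alkene: C4 is now a methylene end, and C5 bears one hydrogen and the trifluoromethyl group. In the other molecule, S1 holds the methyl group and O7 by single bonds, O7 bears the former H5, and the configuration mark on S1 is gone.

Counted from the reactant at its lowest located minimum: electronic energies, gas phase, geometries from B3LYP-D3(BJ)/def2-SVP throughout. From B3LYP-D3(BJ)/def2-SVP to B3LYP-D3(BJ)/def2-TZVP this step's barrier goes from 22.9 kcal/mol to 30.1 kcal/mol: by +7.2 kcal/mol. Of its class 48 steps are computed alike: for them that move has a median of +6.5 kcal/mol, and eight of ten lie between +5.8 kcal/mol and +7.3 kcal/mol: this step lies inside that span. Add the class's median to a barrier at B3LYP-D3(BJ)/def2-SVP: in eight of ten or more of these steps the sum lay within 0.8 kcal/mol of the barrier at B3LYP-D3(BJ)/def2-TZVP; on a next step of the class allow for as much. For this step the sum is 29.4 kcal/mol and the barrier at B3LYP-D3(BJ)/def2-TZVP 30.1 kcal/mol: 0.7 kcal/mol apart, within the allowance; with nothing added the two barriers lie 7.2 kcal/mol apart; this step is one of the 48 steps counted.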